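`C1CC[S:2]CC1.C=C[CH2:4][Br:3]`

Start with what is drawn on the page. S2 sits in a six-membered ring of five carbons and the sulfur, with a ring methylene on each side of it. C4 is a methylene group that carries Br3 on one side and a vinyl group on the other. The whole reaction is `C1CC[S:2]CC1.C=C[CH2:4][Br:3]>>C=C[CH2:4][S+:2]1CCCCC1.[Br-:3]`. The step drawn here, read from left to right, is a bimolecular alkylation of a sulfide by an alkyl halide to a sulfonium salt. S2-C4 forms and C4-Br3 breaks. Neither S2 nor Br3 has a formal charge on the left; on the right S2 carries the positive charge and Br3 stands alone as the anion. The ring and the vinyl group are drawn unchanged on both sides.

The forecaster reasoned that the sulfur lone pairs should be well exposed and that bromide should be a good leaving group. It reasoned that the vinyl group should spread positive character at C4 into the double bond, so the barrier should come out lower than for a simple alkyl bromide. The forecaster reasoned that a primary carbon with soft partners on both sides should react in one motion, with the sulfur approaching and the bromine departing together. The two bond changes should then run together. The transition state should stand central on the path, and the path should run in a single stage with no intermediate.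

Now follow the path from the complex of the two partners toward the ions. What follows is electronic energy at B3LYP-D3(BJ)/ma-def2-SVP (with p functions on hydrogen) in a conductor-like polarizable continuum model of acetonitrile wherever nothing else is named, with each barrier counted from the complex of the two partners; the geometries were optimised in that medium too. Bond orders are Wiberg bond orders in the IAO basis and charges are IAO charges. Around C4, 4% into the stretch of the path in which the bonds change, the electronic energy at B3LYP-D3(BJ)/ma-def2-SVP (with p functions on hydrogen) in a conductor-like polarizable continuum model of acetonitrile stands at 2.7 kcal/mol above the complex of the two partners; S2-C4 is 3.12 Å long (bond order 0.04), C4-Br3 is 2.12 Å long (0.83).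

Where does the transition state lie? The transition state lies at 46% of the stretch of the path in which the bonds change. The blind forecast that the transition state would be central holds: judged by how far the bond changes have come at the transition state, 45% on average (under 40% early, over 60% late), the transition state is central; the per cent of the stretch says where it lies on the way, which is another measure.

How high is the climb? The calculation gives a 16.9 kcal/mol barrier in electronic energy above the complex of the two partners at ωB97M-V/def2-TZVP//B3LYP-D3(BJ)/ma-def2-SVP (with p functions on hydrogen) in a conductor-like polarizable continuum model of acetonitrile. Beside it stands a 9.0 kcal/mol barrier in electronic energy above the complex of the two partners at B3LYP-D3(BJ)/ma-def2-SVP (with p functions on hydrogen) in a conductor-like polarizable continuum model of acetonitrile. The blind forecast of 17.0 kcal/mol for the barrier in electronic energy above the complex of the two partners at B3LYP-D3(BJ)/ma-def2-SVP (with p functions on hydrogen) in a conductor-like polarizable continuum model of acetonitrile lies 8.0 kcal/mol over the calculated value.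

Do the two bonds change together or one after the other? The blind forecast that the two bonds would change together along the path does not hold: along the path C4-Br3 changes before S2-C4. In figures, C4-Br3 is half changed at 39% of the stretch of the path in which the bonds change, and S2-C4 is half changed at 63% of that stretch. At the transition state, C4-Br3 is further along than S2-C4. As for the shape of the climb, the blind forecast that the path would run in one stage holds: along the path the bonds change in one stage.

Then, around S2, C4 and Br3, 75% into the stretch of the path in which the bonds change, the electronic energy at B3LYP-D3(BJ)/ma-def2-SVP (with p functions on hydrogen) in a conductor-like polarizable continuum model of acetonitrile stands at 4.9 kcal/mol above the complex of the two partners; S2-C4 is 2.30 Å long (bond order 0.61), C4-Br3 is 2.93 Å long (0.12). The point at 75% of that stretch is not the path's end: its energy stands 16.2 kcal/mol above the minimum at the product end of the path. The step has a reaction energy in electronic energy between the minima at the two ends of the path at B3LYP-D3(BJ)/ma-def2-SVP (with p functions on hydrogen) in a conductor-like polarizable continuum model of acetonitrile that comes to -11.3 kcal/mol.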